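`C/[N:1]=[N+:6](\C)[N-:8]C(=O)C(F)(F)F.CC(=O)O[CH:9]=[CH2:3]`

The ring of atoms to keep an eye on at the transition state has five members: N1, N6, N8, C3 and C9. As drawn, the reaction is `C/[N:1]=[N+:6](\C)[N-:8]C(=O)C(F)(F)F.CC(=O)O[CH:9]=[CH2:3]>>CC(=O)O[C@H:9]1[N:1](C)[N:6](C)[N:8](C(=O)C(F)(F)F)[CH2:3]1`. Start with the left side and read the pieces one at a time. The nitrogen compound `C/[N:1]=[N+:6](\C)[N-:8]C(=O)C(F)(F)F` is a chain of three nitrogens, N1, N6 and N8. N1 carries a methyl group and is drawn with a double bond to N6. N6 carries the second methyl group and a formal plus charge. N8 carries a formal minus charge and the trifluoroacetyl group, attached through its carbonyl carbon. The other partner, `[CH2:3]=[CH:9]OC(C)=O`, is vinyl acetate. In it, C9 bears the ester oxygen and one hydrogen, C3 is the methylene end, and a double bond joins the two.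

Now read across the arrow. The two ends of the nitrogen chain are N1 and N8, and each of them picks up one alkene carbon: N1 takes C9, the carbon with the ester oxygen, and N8 takes C3, the methylene end. The right side is `CC(=O)O[C@@H:9]1[CH2:3][N:8](C(=O)C(F)(F)F)[N:6](C)[N:1]1C`, a saturated five-membered ring with three nitrogens in a row and two carbons. Its atoms carry no formal charges. The methyl groups stay on N1 and N6, the trifluoroacetyl group stays on N8, and the ester group stays on C9. C9 now holds four different groups, namely hydrogen, the ester oxygen, N1 and C3, and the product is drawn as one hand at that carbon. Nothing leaves: every atom of the two partners ends up in the product. The calculation describes the transition state as exo. How high is that saddle point?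

Energies are electronic, at B3LYP-D3(BJ)/def2-SVP; the barrier is counted from the complex of the two partners; each number in a solvent rests on single points at the gas-phase geometries and is set against the gas phase; 0.5 kcal/mol or less counts as about the same. The calculation gives this step a barrier of 13.4 kcal/mol in the gas phase. The conductor-like model raises the barrier by 1.7 kcal/mol in acetonitrile and raises it by 0.9 kcal/mol in toluene. SMD raises the barrier by 1.5 kcal/mol in acetonitrile and raises it by 0.5 kcal/mol in toluene: the second counts as about the same as in the gas phase. For each solvent the two continuum models, the conductor-like one and SMD, give barriers within 0.5 kcal/mol of each other. The charges are IAO charges. The labelled atoms are the chain nitrogens N1, N6 and N8 and the alkene carbons C9 and C3; at them N1-C9 and N8-C3 form, and N1-N6 and C9-C3 drop to a single bond. The labelled atoms bear 0.32 e less charge, whatever its sign, at the transition state than at the reactant end of the path. Take 100 steps computed alike whose labelled atoms bear over 0.10 e less charge, signs aside, at the transition state: acetonitrile in the conductor-like model lowers the barrier in 31 of them, leaves it about the same in 35 and raises it in 34; this step is among the 34 with the higher barrier; in SMD acetonitrile raises this step's barrier.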